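Student: When a paper quotes the barrier for this cycloaddition, which number is meant?

Tutor: Start with the structures. The azide `[N-:2]=[N+:1]=[N:7]c1cccc(F)c1` carries a fluorophenyl ring on N7, with the central N1 and the terminal N2 beyond it. The alkene `[CH2:6]=[CH:8]C(N)=O` has a primary amide group on C8, while C6 is an unsubstituted methylene end. Going to `NC(=O)[C@H:8]1[CH2:6][N:2]=[N:1][N:7]1c1cccc(F)c1`, N7-C8 forms and N2-C6 forms, and C8-C6 and N1-N7 drop to single bonds. The reacting atoms make a ring of five atoms at the transition state, with the amide carbonyl group s-trans to the reacting C8-C6 double bond.

A forecaster who saw only the structures reasoned that the terminal nitrogen would pair naturally with the methylene end, but was probably mistaken in this, as the usual polarity match joins that end to the substituted nitrogen, N7. It thought that the fluorine should slow the reaction slightly. It expected the cost to lie in bending the linear azide, so the barrier should fall in the usual range for azides with activated alkenes. For the reaction energy, the forecaster argued that trading two pi bonds for two sigma bonds should outweigh the lost conjugation.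

Now a convention is needed: unless something else is named, an energy here is an electronic energy at ωB97M-V/def2-TZVP on geometries from B3LYP-D3(BJ)/def2-SVP in the gas phase, and a barrier is counted from the separated molecules. With that settled, the calculation gives a barrier of 18.0 kcal/mol in electronic energy above the separated molecules at ωB97M-V/def2-TZVP//B3LYP-D3(BJ)/def2-SVP in the gas phase. On this count, the blind forecast of 19.5 kcal/mol for the barrier in electronic energy above the separated molecules at ωB97M-V/def2-TZVP//B3LYP-D3(BJ)/def2-SVP in the gas phase was 1.5 kcal/mol too high, which counts as a hit. The products lie at a -31.6 kcal/mol reaction energy in electronic energy between the separate, relaxed molecules of the two sides at ωB97M-V/def2-TZVP//B3LYP-D3(BJ)/def2-SVP in the gas phase. The blind forecast of -29.0 kcal/mol for the reaction energy in electronic energy between the separate, relaxed molecules of the two sides at ωB97M-V/def2-TZVP//B3LYP-D3(BJ)/def2-SVP in the gas phase was 2.6 kcal/mol too high.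

The starting point of the count is the next thing to vary. The two partners can meet in a complex on the way to the saddle point, and from there the same saddle point stands at a barrier of 21.1 kcal/mol in electronic energy above the complex of the two partners at ωB97M-V/def2-TZVP//B3LYP-D3(BJ)/def2-SVP in the gas phase. At the level of the geometries themselves, counted from the complex of the two partners the barrier in electronic energy at B3LYP-D3(BJ)/def2-SVP in the gas phase is 5.0 kcal/mol higher than counted from the separated molecules. The depth of the complex is no sharp number here: in a double-zeta basis close partners borrow each other's basis functions, and that lowers both the complex and the transition state by a few kcal/mol against the separated molecules.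

Then comes the level of theory, with every geometry left untouched: keeping the structures of the saddle point and of the minima on both sides as B3LYP-D3(BJ)/def2-SVP gave them, the barrier in electronic energy above the separated molecules in the gas phase is 11.1 kcal/mol at B3LYP-D3(BJ)/def2-SVP, 14.7 kcal/mol at M06-2X/6-31G(d), 19.6 kcal/mol at ωB97X-D/def2-TZVP and 18.0 kcal/mol at ωB97M-V/def2-TZVP. Taking the shifts one at a time, set against B3LYP-D3(BJ)/def2-SVP, M06-2X/6-31G(d)//B3LYP-D3(BJ)/def2-SVP raises the barrier, counted from the separated molecules, by 3.6 kcal/mol, both in electronic energy in the gas phase. For the other functional in the triple-zeta basis, set against B3LYP-D3(BJ)/def2-SVP, ωB97X-D/def2-TZVP//B3LYP-D3(BJ)/def2-SVP raises the barrier, counted from the separated molecules, by 8.5 kcal/mol, both in electronic energy in the gas phase.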